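`C[N+:6]([BH3-:7])=[C:3](C1CC1)C1CC1`

Two cyclopropyl groups sit on C3 and a methyl group sits on N6 in the reaction `C[N+:6]([BH3-:7])=[C:3](C1CC1)C1CC1>>C[N:6]([BH2:7])[CH:3](C1CC1)C1CC1`. The step drawn here, read from left to right, is a hydride shift from boron to carbon in the Lewis adduct of a borane and an imine. The step starts from the Lewis adduct of the borane and the imine, and the B-N bond stays; the saddle point and the path are computed here for that adduct alone, in the gas phase. Each cyclopropyl group is a three-membered carbon ring. In the reactant `[BH3-:7][N+:6](C)=[C:3](C1CC1)C1CC1`, C3 carries no hydrogen atom and is joined to N6 by a double bond. N6 has three neighbours, namely the methyl carbon, C3 and B7, and bears the formal positive charge. B7 has N6 and three hydrogen atoms as neighbours, H7 among them, and bears the formal negative charge. B7 and C3 share no bond; N6 links them. H7 passes from B7 to C3: the B7-H7 bond breaks and the H7-C3 bond forms. The C3-N6 bond drops to a single bond. In the product `[BH2:7][N:6](C)[CH:3](C1CC1)C1CC1`, C3 has four neighbours: the former H7, N6 and the two cyclopropyl groups. B7 has three neighbours, N6 and two hydrogen atoms, and the drawing places a formal charge on no atom. All barriers rest on electronic energies from B3LYP-D3(BJ)/def2-SVP; a solvent model enters by single points alone, on the geometries optimised in the gas phase; the zero of every barrier is the reactant at its lowest located minimum. This step's barrier is 24.1 kcal/mol in the gas phase and 27.9 kcal/mol in a conductor-like polarizable continuum model of acetonitrile, a shift of +3.8 kcal/mol with the change of medium. Looking at all 108 counted steps of this class, the barrier shifts by a median of +2.7 kcal/mol, in eight of ten steps by +1.9 kcal/mol to +3.3 kcal/mol; this step, itself counted, lies above that span. When a further step of the class is taken up, its barrier in the gas phase plus 2.7 kcal/mol stands for the one in the conductor-like model of acetonitrile, the margin being 0.8 kcal/mol, the span's greatest distance from the median; such a margin leaves the continuum model's own error aside. Carried out on this step, the rule gives 24.1 kcal/mol plus 2.7 kcal/mol, that is 26.8 kcal/mol, and the calculation in the conductor-like model of acetonitrile has 27.9 kcal/mol; the two lie 1.1 kcal/mol apart, outside the margin; without the 2.7 kcal/mol of the rule the gap is 3.8 kcal/mol.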